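In `N#Cc1cccc([N:6]=[N+:2]=[N-:1])c1.N#C[C:7]#[C:5]C#N>>N#Cc1cccc(-[n:6]2[n:2][n:1][c:5](C#N)[c:7]2C#N)c1` two bonds have to be made, N6-C7 and N1-C5, and none is drawn as breaking. Let us read the two partners from the board. In `N#Cc1cccc([N:6]=[N+:2]=[N-:1])c1`, N6 is attached to a benzene ring that also carries a cyano group, meta to N6. N2 is the central nitrogen with the formal plus charge, and N1 is the terminal nitrogen with the formal minus charge. In `N#C[C:7]#[C:5]C#N`, C5 and C7 are the two carbons of the triple bond, and each of them bears a cyano group. On the right of the arrow we find a five-membered ring of N6, N2, N1, C5 and C7, with both cyano groups still in place on the carbons.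

The step drawn here, read from left to right, is a 1,3-dipolar cycloaddition of an azide to an alkyne.

The saddle point and the minima on both sides are optimised at B3LYP-D3(BJ)/def2-SVP in the gas phase, and every other level we consider is a single point on those geometries. So we have three questions on the board. How high is the saddle point at the level where it was found? What does each of the other levels give for this saddle point, and for the energy of the whole step? And how far does each of those barriers stand from the one at the geometry's own level?

What follows is electronic energy at B3LYP-D3(BJ)/def2-SVP in the gas phase, with each barrier counted from the separated molecules, wherever nothing else is named. We begin where the geometries were found, with a barrier of 13.8 kcal/mol at B3LYP-D3(BJ)/def2-SVP in the gas phase, in electronic energy, above the separated molecules. The first single point keeps the basis set of the optimisation and gives a barrier of 21.0 kcal/mol at B3LYP/def2-SVP//B3LYP-D3(BJ)/def2-SVP in the gas phase, in electronic energy, above the separated molecules. The second changes the basis set and keeps the rest of the level's name, and there we have a barrier of 16.5 kcal/mol at B3LYP-D3(BJ)/def2-TZVP//B3LYP-D3(BJ)/def2-SVP in the gas phase, in electronic energy, above the separated molecules. The third changes both parts of the name at once and arrives at a barrier of 18.3 kcal/mol at ωB97X-D/6-311+G(d,p)//B3LYP-D3(BJ)/def2-SVP in the gas phase, in electronic energy, above the separated molecules.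

Now we turn to the whole step, from the left of the arrow to the right. At the geometry's own level the calculation gives a reaction energy of -63.2 kcal/mol at B3LYP-D3(BJ)/def2-SVP in the gas phase, in electronic energy, between the separate, relaxed molecules of the two sides. In the same order as before, we write down a reaction energy of -56.0 kcal/mol at B3LYP/def2-SVP//B3LYP-D3(BJ)/def2-SVP in the gas phase, in electronic energy, between the separate, relaxed molecules of the two sides. Beside it goes a reaction energy of -57.4 kcal/mol at B3LYP-D3(BJ)/def2-TZVP//B3LYP-D3(BJ)/def2-SVP in the gas phase, in electronic energy, between the separate, relaxed molecules of the two sides. The last entry on this line of the board is a reaction energy of -68.0 kcal/mol at ωB97X-D/6-311+G(d,p)//B3LYP-D3(BJ)/def2-SVP in the gas phase, in electronic energy, between the separate, relaxed molecules of the two sides.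

Let us come back to the barriers and set each one against the geometry's own level, keeping the same order of levels. From B3LYP-D3(BJ)/def2-SVP to B3LYP/def2-SVP//B3LYP-D3(BJ)/def2-SVP the barrier, counted from the separated molecules, rises by 7.2 kcal/mol; both barriers are in electronic energy in the gas phase. Next, from B3LYP-D3(BJ)/def2-SVP to B3LYP-D3(BJ)/def2-TZVP//B3LYP-D3(BJ)/def2-SVP the barrier, counted from the separated molecules, rises by 2.7 kcal/mol; both barriers are in electronic energy in the gas phase. And for the third single point, from B3LYP-D3(BJ)/def2-SVP to ωB97X-D/6-311+G(d,p)//B3LYP-D3(BJ)/def2-SVP the barrier, counted from the separated molecules, rises by 4.5 kcal/mol; both barriers are in electronic energy in the gas phase.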